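I start from the drawing: `c1ccc(CC[C:1]#[CH:5])cc1.C[B:9](Cl)[Cl:3]>>C[B:9](Cl)/[CH:5]=[C:1](/CCc1ccccc1)[Cl:3]`. C5 is the end carbon of the alkyne and carries one hydrogen. C1 is its inner carbon and carries a chain of two methylene groups that ends in a phenyl ring. B9 carries a methyl group and two chlorines, and Cl3 is one of those chlorines. As drawn, from left to right, this step is a haloboration of an alkyne, boron and the halogen adding to one side over four centres.

I read the changes off the two sides. C5-B9 forms. C1-Cl3 forms. B9-Cl3 breaks. The carbon-carbon triple bond of the left side stands as a double bond on the right. So two bonds form and one breaks.

Now I put my questions. How high is the saddle point between the two ends? From where do I count it, from the separated molecules or from their complex? How far does the figure move when I keep the structures and change the method? And when I change the medium?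

I settle the convention now. The setting, unless another is named: electronic energy, ωB97M-V/def2-TZVP//B3LYP-D3(BJ)/def2-SVP, the gas phase, with a barrier measured from the separated molecules. This step has a barrier of 10.1 kcal/mol above the separated molecules, in electronic energy at ωB97M-V/def2-TZVP//B3LYP-D3(BJ)/def2-SVP in the gas phase.

That is one count. The two partners also form a complex at the reactant end of the path, and I take that minimum as the other zero. From there the same saddle point has a barrier of 15.4 kcal/mol above the complex of the two partners, in electronic energy at ωB97M-V/def2-TZVP//B3LYP-D3(BJ)/def2-SVP in the gas phase.

I want the gap between the two zeros as well, and for that I go to the method of the geometries. Counted from the complex of the two partners the barrier in electronic energy at B3LYP-D3(BJ)/def2-SVP in the gas phase is 7.7 kcal/mol higher than counted from the separated molecules. Keep basis-set superposition in mind: with a double-zeta basis, partners that sit close use each other's basis functions, so the complex and the saddle point both come out a few kcal/mol too low relative to the separated molecules.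

Now I hold the structures still. Keeping the structures of the saddle point and of the minima on both sides as B3LYP-D3(BJ)/def2-SVP gave them, the barrier in electronic energy above the separated molecules in the gas phase is 5.2 kcal/mol at B3LYP-D3(BJ)/def2-SVP, 9.1 kcal/mol at M06-2X/6-31G(d), 6.4 kcal/mol at PBE0-D3(BJ)/def2-TZVP and 10.1 kcal/mol at ωB97M-V/def2-TZVP. I take the two shifts one at a time. From B3LYP-D3(BJ)/def2-SVP to M06-2X/6-31G(d)//B3LYP-D3(BJ)/def2-SVP the barrier, counted from the separated molecules, rises by 3.9 kcal/mol; both barriers are in electronic energy in the gas phase. Next, from B3LYP-D3(BJ)/def2-SVP to PBE0-D3(BJ)/def2-TZVP//B3LYP-D3(BJ)/def2-SVP the barrier, counted from the separated molecules, rises by 1.2 kcal/mol; both barriers are in electronic energy in the gas phase.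

The medium comes last. Going from the gas phase to a conductor-like polarizable continuum model of acetonitrile at B3LYP-D3(BJ)/def2-SVP, in electronic energy, lowers the barrier, counted from the separated molecules, by 2.7 kcal/mol. Then, going from the gas phase to the SMD (solvation model based on density) continuum model of acetonitrile at B3LYP-D3(BJ)/def2-SVP, in electronic energy, lowers the barrier, counted from the separated molecules, by 2.6 kcal/mol. I change the solvent. Going from the gas phase to a conductor-like polarizable continuum model of toluene at B3LYP-D3(BJ)/def2-SVP, in electronic energy, lowers the barrier, counted from the separated molecules, by 1.3 kcal/mol. And then, going from the gas phase to the SMD (solvation model based on density) continuum model of toluene at B3LYP-D3(BJ)/def2-SVP, in electronic energy, moves the barrier, counted from the separated molecules, by 1.0 kcal/mol: the two values count as about the same.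

Where does the step lead? I find a reaction energy that comes to -15.3 kcal/mol between the minima at the two ends of the path, in electronic energy at B3LYP-D3(BJ)/def2-SVP in the gas phase. The step ends with a reaction energy that comes to -13.5 kcal/mol between the minima at the two ends of the path, in electronic energy at ωB97M-V/def2-TZVP//B3LYP-D3(BJ)/def2-SVP in the gas phase.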